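An amidine group, a terminal methylene group and a chain of three nitrogens sit on or next to the reacting atoms of `[H]/N=[C:2](/N)[C:3](=C)/[N:5]=[N:8]/N>>[H]/N=[C:2](/N)[N:8](N)[N:5]=[C:3]=C`. A class means here the same pattern of bonds that form, break or change their order, between the same elements; its members are steps of two public data sets, computed anew.

What does each reacting atom carry in the reactant? C2 is the amidine carbon: it bears an imine nitrogen with its hydrogen, an amino group and C3. C3 bears C2, N5 and, through a double bond, the methylene group. N5 is joined to N8 by a double bond, and N8 bears a terminal amino group. C3, N5 and N8 carry no hydrogen. The reactant is a vinyl triazene with the amidine group on the vinyl carbon that also holds the nitrogen chain.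

Which bonds change? Four bonds change among four atoms. C2-N8 forms and C2-C3 breaks. C3-N5 rises to a double bond, and N5-N8 drops to a single bond. The amidine carbon exchanges one neighbour for another, C3 for N8, and N8 lies two atoms along the chain from C3. At the saddle point the reacting atoms C2, C3, N5 and N8 form a ring of four atoms.

What is new in the product? The new C2-N8 bond puts the amidine group on N8, which now bears C2, N5 and its amino group through three single bonds. C3 stands between two double bonds, one to N5 and one to the methylene carbon, and bears nothing else: this end of the molecule is a ketenimine. The amidine group keeps its imine nitrogen and its amino group, and no hydrogen changes its atom.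

Gas phase, electronic energies, barriers from the minimum at the reactant end of the path; the geometries come from B3LYP-D3(BJ)/def2-SVP.

Between B3LYP/def2-SVP and B3LYP-D3(BJ)/def2-SVP this step's barrier moves by -0.6 kcal/mol: from 79.1 kcal/mol to 78.5 kcal/mol. Over 30 steps of the class, computed alike, that change has a median of -0.5 kcal/mol; its middle eight tenths run from -1.1 kcal/mol to +0.3 kcal/mol: this step lies inside that span. The class's median move, -0.5 kcal/mol, is small: what counts on a next step of this class computed alike is the allowance: the barrier at B3LYP/def2-SVP with the median added came within 0.8 kcal/mol of the barrier at B3LYP-D3(BJ)/def2-SVP in eight of ten or more of these steps. For this step too the sum came within the allowance: 78.6 kcal/mol, 0.1 kcal/mol from its barrier at B3LYP-D3(BJ)/def2-SVP; taken as it is, the barrier at B3LYP/def2-SVP misses that at B3LYP-D3(BJ)/def2-SVP by 0.6 kcal/mol; this step is one of the 30 steps counted.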